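`C[S@:7]([CH2:4][CH3:3])=[N:9]S(=O)(=O)c1ccc(Cl)cc1`

A: Look at the sulfur. S7 carries a methyl group, the ethyl group through C4, and a double bond to N9. N9 bears the sulfonyl group with its chlorophenyl ring. C3 is the terminal carbon of the ethyl group and holds H3.

B: Then show me the change.

A: As drawn, the step runs `C[S@:7]([CH2:4][CH3:3])=[N:9]S(=O)(=O)c1ccc(Cl)cc1>>[CH2:3]=[CH2:4].C[S:7][NH:9]S(=O)(=O)c1ccc(Cl)cc1`.

A: As drawn, from left to right, this step is a syn elimination of a sulfilimine over five centres, the nitrogen taking the beta hydrogen, giving an alkene and a sulfenamide.

B: Which bonds are involved?

A: H3-N9 forms, H3-C3 breaks and C4-S7 breaks.

B: What should happen, judged from the structures alone?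

A: The forecaster pictured one saddle point and no intermediate, so the path should run in a single stage. The forecaster reasoned that H3-C3 would start to stretch before H3-N9 changed. It thought that C4-S7 would then lengthen to relieve the charge building on C3.

B: And the place of the saddle point?

A: The forecaster reasoned that H3-N9 would have to form in good part to drive the break of C4-S7, so the transition state should be central.

B: And the height?

A: The forecaster thought the sulfonyl group would weaken N9 as a base and raise the barrier. It reasoned that N9 should stay a good proton acceptor and that C4-S7 should break readily, which would keep the barrier down.

B: On what footing do the numbers stand?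

A: The level is B3LYP-D3(BJ)/def2-SVP in the gas phase and the energies are given in electronic energy, unless something else is named; a barrier is counted from the minimum at the reactant end of the path. Also, by bond order is meant the Wiberg bond order in the IAO basis, by charge the IAO charge.

B: Where do H3, N9 and S7 stand near the foot of the stretch?

A: 3% into the stretch of the path in which the bonds change, the electronic energy at B3LYP-D3(BJ)/def2-SVP in the gas phase stands at 9.6 kcal/mol above the minimum at the reactant end of the path; H3-N9 is 2.02 Å long (bond order 0.05), H3-C3 is 1.11 Å long (0.90), C4-S7 is 1.90 Å long (0.87).

B: Where does the transition state lie?

A: The transition state comes at 53% of the stretch of the path in which the bonds change.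

B: And how do H3 and S7 stand at that point?

A: 53% into the stretch of the path in which the bonds change, the electronic energy at B3LYP-D3(BJ)/def2-SVP in the gas phase stands at 22.1 kcal/mol above the minimum at the reactant end of the path; H3-N9 is 1.43 Å long (bond order 0.35), H3-C3 is 1.28 Å long (0.54), C4-S7 is 2.41 Å long (0.45). The guess that C4-S7 would follow H3-C3 does not hold at this point: C4-S7 has already lost somewhat more bond order than H3-C3.

B: Take the position of that saddle point on the way.

A: The blind forecast that the transition state would be central holds: the three forming and breaking bonds have made 45% of their change in bond order at the transition state, on average: by that measure (under 40% early, over 60% late) it is central; where it lies on the way, in per cent of the stretch, is another measure.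

B: Do the bonds change together or one after the other?

A: The blind forecast that H3-C3 would change before H3-N9 along the path does not hold: along the path H3-C3 and H3-N9 change together.

B: How many stages does the path have?

A: The forecast that the path would run in one stage holds: the path has a single stage.

B: How high is the climb?

A: The calculation gives a barrier of 34.3 kcal/mol in electronic energy above the minimum at the reactant end of the path at ωB97M-V/def2-TZVP//B3LYP-D3(BJ)/def2-SVP in the gas phase. Beside it stands a barrier of 22.1 kcal/mol in electronic energy above the minimum at the reactant end of the path at B3LYP-D3(BJ)/def2-SVP in the gas phase. The blind forecast of 26.0 kcal/mol for the barrier in electronic energy above the minimum at the reactant end of the path at B3LYP-D3(BJ)/def2-SVP in the gas phase lies 3.9 kcal/mol over the calculated value.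

B: How far does the saddle point stand from the product end?

A: At 53% of the stretch of the path in which the bonds change the path is not yet at its end: the energy there lies 28.9 kcal/mol above the minimum at the product end of the path. Next comes a reaction energy of -6.8 kcal/mol in electronic energy between the minima at the two ends of the path at B3LYP-D3(BJ)/def2-SVP in the gas phase. Oxidised sulfur needs a larger basis than def2-SVP. With the geometries unchanged, a better level, ωB97M-V/def2-TZVP, gives this step a reaction energy of +2.1 kcal/mol. In electronic energy the step is therefore uphill, not downhill.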